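What does this step do to its atoms, and how does it stand among the other steps of its class?

Start with the groups around the reacting atoms, all of which can be read from the drawing: `C/[N:8]=[C:6](\C)[O:4][C:7](=O)c1c(F)c(F)c(F)c(F)c1F>>C[N:8]([C:6](C)=[O:4])[C:7](=O)c1c(F)c(F)c(F)c(F)c1F`. As drawn, from left to right, this step is a Mumm rearrangement.

Take the left side of the drawing, a single molecule, an isoimide. N8 carries a methyl group and is joined by a double bond to C6. C6 carries a second methyl group and is joined by a single bond to O4. O4 is bound in turn to C7, a carbonyl carbon. C7 carries a benzene ring with a fluorine atom on each of the five ring carbons open to one. The reacting atoms thus form a chain of four, running N8, C6, O4, C7, with N8 and C7 at its two ends.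

The right side is also a single molecule, an imide, and an isomer of the left one. Here N8 is joined by single bonds to three carbons: its methyl group, C6 and C7. C6 and O4 now make up an acetyl group, and C7 belongs to a pentafluorobenzoyl group, so N8 carries two acyl groups.

Now set the two sides against each other. The new bond is N8-C7, which forms between the two ends of the chain. O4-C7 breaks, and C7 passes from O4 to N8. C6-O4 rises to a double bond, and C6-N8 drops to a single bond.

Electronic energies in the gas phase are used throughout; one set of geometries, optimised at B3LYP-D3(BJ)/def2-SVP, serves both levels; a reaction energy is the difference between the reactant and the product, each at its lowest located minimum. From B3LYP/def2-SVP to B3LYP-D3(BJ)/def2-SVP this step's reaction energy goes from -18.7 kcal/mol to -19.4 kcal/mol: the reaction energy shifts by -0.7 kcal/mol. Within the class, over 147 counted steps, the same change of level shifts the reaction energy by -2.5 kcal/mol in the median, by -3.3 kcal/mol to -1.1 kcal/mol in eight of ten; this step, one of those counted, lies over that span. As to a further step of the class, the class's rule gives that step's reaction energy at B3LYP-D3(BJ)/def2-SVP as the one at B3LYP/def2-SVP less 2.5 kcal/mol, give or take 1.4 kcal/mol (how far that span reaches from its median); that margin is on the change of level alone. For this step the rule yields -18.7 kcal/mol less 2.5 kcal/mol, that is -21.2 kcal/mol, where B3LYP-D3(BJ)/def2-SVP gives -19.4 kcal/mol; the difference, 1.8 kcal/mol, is outside the margin.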